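The one bond to make in `C[C:9](/[CH:1]=[CH:5]/c1ccc(Cl)cc1)=[N+:7]=[N-:8]>>C[C:9]1=[CH:1][C@H:5](c2ccc(Cl)cc2)[N:8]=[N:7]1` is C5-N8, and no bond has to break outright. The end nitrogen N8 swings round to C5, the carbon that carries the chlorophenyl group. Along the way C5-C1 and C9-N7 drop to single bonds and C1-C9 rises to a double bond. In the drawing N7 gives up its plus charge and N8 its minus charge, and the methyl group stays on C9. The product `CC1=C[C@H](c2ccc(Cl)cc2)N=N1` is a neutral five-membered ring with two adjacent nitrogens. The step drawn here, read from left to right, is a 1,5-electrocyclisation of a vinyldiazo compound to a 3H-pyrazole.

What I want from a calculation is plain: how high is this step? Yet which barrier do I mean when I quote one? Is it the bare electronic figure, or one with the vibrations counted in? How far does the figure move with the functional, and how far with the solvent?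

For a starting point, unless the sentence names something else, read every energy as electronic energy at ωB97M-V/def2-TZVP on geometries from B3LYP-D3(BJ)/def2-SVP in the gas phase and every barrier as measured from the minimum at the reactant end of the path. Read that way, the step has a 22.5 kcal/mol barrier at ωB97M-V/def2-TZVP//B3LYP-D3(BJ)/def2-SVP in the gas phase, in electronic energy, above the minimum at the reactant end of the path.

Zero-point energy is the next term, and the step then carries a 21.6 kcal/mol barrier at ωB97M-V/def2-TZVP//B3LYP-D3(BJ)/def2-SVP in the gas phase, in electronic energy with zero-point energy, above the minimum at the reactant end of the path. Enthalpy comes after that, and the step stands at a 20.8 kcal/mol barrier at ωB97M-V/def2-TZVP//B3LYP-D3(BJ)/def2-SVP in the gas phase, in enthalpy, above the minimum at the reactant end of the path. On the free energy scale, with every vibration harmonic, the step has a 23.1 kcal/mol barrier at ωB97M-V/def2-TZVP//B3LYP-D3(BJ)/def2-SVP in the gas phase, in free energy (harmonic, 1 atm), above the minimum at the reactant end of the path.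

The treatment of low modes after Grimme places each vibration's entropy between that of a harmonic oscillator and that of a free rotor, closer to the rotor the softer the vibration, while zero-point energy and enthalpy stay harmonic. With that treatment the step carries a 22.6 kcal/mol barrier at ωB97M-V/def2-TZVP//B3LYP-D3(BJ)/def2-SVP in the gas phase, in free energy (low modes after Grimme, 1 atm), above the minimum at the reactant end of the path.

The standard state is the last choice of this kind. The harmonic treatment there gives a 23.1 kcal/mol barrier at ωB97M-V/def2-TZVP//B3LYP-D3(BJ)/def2-SVP in the gas phase, in free energy (harmonic, 1 M), above the minimum at the reactant end of the path. The low-mode treatment there gives a 22.6 kcal/mol barrier at ωB97M-V/def2-TZVP//B3LYP-D3(BJ)/def2-SVP in the gas phase, in free energy (low modes after Grimme, 1 M), above the minimum at the reactant end of the path.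

Now keep the geometries and change the functional and basis set. The barrier in electronic energy above the minimum at the reactant end of the path in the gas phase, always with the saddle point and the minima on both sides as optimised at B3LYP-D3(BJ)/def2-SVP, comes to 22.1 kcal/mol at B3LYP-D3(BJ)/def2-SVP, 24.5 kcal/mol at M06-2X/6-311+G(d,p), 23.1 kcal/mol at ωB97X-D/6-311+G(d,p), 24.4 kcal/mol at ωB97X-D/def2-SVP and 22.5 kcal/mol at ωB97M-V/def2-TZVP.

Each of these can also be read against the geometry's own level. With B3LYP-D3(BJ)/def2-SVP as the reference, M06-2X/6-311+G(d,p)//B3LYP-D3(BJ)/def2-SVP gives a barrier, counted from the minimum at the reactant end of the path, that is 2.4 kcal/mol higher, in electronic energy in the gas phase. In the same way, with B3LYP-D3(BJ)/def2-SVP as the reference, ωB97X-D/6-311+G(d,p)//B3LYP-D3(BJ)/def2-SVP moves the barrier, counted from the minimum at the reactant end of the path, by no more than 1.0 kcal/mol, in electronic energy in the gas phase: the two values count as about the same. Likewise, with B3LYP-D3(BJ)/def2-SVP as the reference, ωB97X-D/def2-SVP//B3LYP-D3(BJ)/def2-SVP gives a barrier, counted from the minimum at the reactant end of the path, that is 2.3 kcal/mol higher, in electronic energy in the gas phase.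

The solvent comes last. At B3LYP-D3(BJ)/def2-SVP, in electronic energy, a conductor-like polarizable continuum model of toluene in place of the gas phase moves the barrier, counted from the minimum at the reactant end of the path, by 0.1 kcal/mol: the two values count as about the same. Next, at B3LYP-D3(BJ)/def2-SVP, in electronic energy, the SMD (solvation model based on density) continuum model of toluene in place of the gas phase moves the barrier, counted from the minimum at the reactant end of the path, by 0.2 kcal/mol: the two values count as about the same. Turning to the second solvent, at B3LYP-D3(BJ)/def2-SVP, in electronic energy, a conductor-like polarizable continuum model of acetonitrile in place of the gas phase moves the barrier, counted from the minimum at the reactant end of the path, by 0.2 kcal/mol: the two values count as about the same. Then, at B3LYP-D3(BJ)/def2-SVP, in electronic energy, the SMD (solvation model based on density) continuum model of acetonitrile in place of the gas phase moves the barrier, counted from the minimum at the reactant end of the path, by 0.5 kcal/mol: the two values count as about the same.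

That leaves the question of where the step ends up. The step has a reaction energy of -13.1 kcal/mol at ωB97M-V/def2-TZVP//B3LYP-D3(BJ)/def2-SVP in the gas phase, in electronic energy, between the minima at the two ends of the path. It also has a reaction energy of -2.6 kcal/mol at B3LYP-D3(BJ)/def2-SVP in the gas phase, in electronic energy, between the minima at the two ends of the path.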